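I start with what the forecaster could see. It had the two structures, the list of bonds that change, the level and the medium. It had none of the calculated values.

The reactant is `C[C@@H:9](O)C[C:7](N)=[O:2]`, the product `C[C@@:9]1(O)C[C@@:7]1(N)[OH:2]`. I read the labels. C9 carries a methyl group, a hydroxyl group and H9. One methylene carbon sits between C9 and the amide carbon C7. C7 carries the amino group and a double bond to O2. In the product C9 and C7 are joined, so a three-membered carbon ring closes. C9-C7 forms. O2-H9 forms. C9-H9 breaks. C7-O2 drops to a single bond. The reacting atoms C9, H9, O2 and C7 make a ring of four atoms.

Now the forecast. The forecaster pictured the hydrogen sitting between C9 and O2 in a four-centred arrangement. It reasoned that this would bend the hydrogen transfer, so the electronic cost should be severe. The forecaster argued that the product would give up a strong carbon-oxygen double bond for a single bond and a ring carbon-carbon bond. The forecaster concluded that the step should run uphill, so the transition state should look like the product. The forecaster judged that the substituents would shift the cost only mildly. It therefore expected a very high barrier. It expected a late transition state, with C9-H9 stretched well beyond its resting length and O2-H9 still short of its final length.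

I go to the geometry next. The calculation starts from C9-H9 at 1.11 Å at the reactant end of the path. At the saddle point the calculation gives lengths of 2.22 Å for C9-C7 and 1.00 Å for O2-H9 and 2.22 Å for C9-H9 at the transition state. For the hydroxyl bond the end value is O2-H9 at 0.97 Å at the product end of the path.

How far has each bond gone? A convention is needed: the charges are IAO charges and the bond orders are of Wiberg's kind, in the IAO basis, at B3LYP-D3(BJ)/def2-SVP. By the calculation, C9-H9 has made 88% of its change in bond order at the transition state, and O2-H9 has made 83% of its change in bond order. For the ring bond, C9-C7 has made 24% of its change in bond order. On the sequence, along the path C9-C7 lags behind C9-H9.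

What moves at the saddle point? The calculation finds a single imaginary frequency of 380i cm-1, and C9-H9 makes up 91% of the stretching of the three forming and breaking bonds in the imaginary mode.

Now the energy, and a convention again: barriers are counted from the minimum at the reactant end of the path; unless something else is named they are given in electronic energy, in the gas phase, at M06-2X/def2-TZVP//B3LYP-D3(BJ)/def2-SVP. The calculation gives an 85.2 kcal/mol barrier in electronic energy above the minimum at the reactant end of the path at M06-2X/def2-TZVP//B3LYP-D3(BJ)/def2-SVP in the gas phase. Across the step it gives a reaction energy of 34.7 kcal/mol in electronic energy between the minima at the two ends of the path at M06-2X/def2-TZVP//B3LYP-D3(BJ)/def2-SVP in the gas phase.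

I take the guesses one at a time. On the height of the climb, the blind forecast of 75.0 kcal/mol for the barrier in electronic energy above the minimum at the reactant end of the path at M06-2X/def2-TZVP//B3LYP-D3(BJ)/def2-SVP in the gas phase came out 10.2 kcal/mol too low. On the place of the saddle point, the blind forecast that the transition state would be late holds: the transition state is late. On the new bond to oxygen, the blind forecast of 1.25 Å for O2-H9 at the transition state came out 0.25 Å too long. On the bond that carbon gives up, the forecast of 1.45 Å for C9-H9 came out 0.77 Å too short.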